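Student: In this step, which bonds are made, which are lost, and what does the calculation say about its two sides?

Tutor: Let us read the groups off the drawn reaction, `CC(=O)[N-:5]/[N+:7](C)=[N:3]/C.CO[CH:1]=[CH2:6]>>CO[C@@H:1]1[N:5](C(C)=O)[N:7](C)[N:3](C)[CH2:6]1`.

The step drawn here, read from left to right, is a 1,3-dipolar cycloaddition of an azimine to an alkene.

The left side holds two molecules. One is an open chain of three nitrogens, N5, N7 and N3. The end atom N5 carries an acetyl group and the formal negative charge. The middle atom N7 carries a methyl group and the formal positive charge. The end atom N3 carries a methyl group and is joined to N7 by a double bond. The other molecule is the alkene, whose double bond C6-C1 joins a methylene end, C6, to C1, the carbon that carries the methoxy group.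

The right side holds one molecule, a saturated ring of five atoms: C1, N5, N7, N3 and C6. Two bonds are new there. N5-C1 forms, joining the nitrogen with the acetyl group to the carbon with the methoxy group. N3-C6 forms, joining the other end nitrogen to the methylene end. N3-N7 drops to a single bond, and C6-C1 drops to a single bond. The formal charges on N5 and N7 are gone from the drawn product, where all three nitrogens are neutral. C1 is a stereocentre in the product, drawn with one configuration.

Energies, geometries and harmonic frequencies alike come from B3LYP-D3(BJ)/def2-SVP, gas phase; each reaction energy is the difference between the separate, relaxed molecules of the two sides: what the product side has, less what the reactant side has; throughout this class two molecules become one.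

For this step the calculation gives a reaction energy of -50.3 kcal/mol in electronic energy and of -45.9 kcal/mol with zero-point energy: its correction is +4.4 kcal/mol.

The correction is a change in zero-point energy, the energy that every vibration keeps even at absolute zero: one molecule made from two has more vibrations than the two had together.

For the 22,029 computed steps of whatever class in which two molecules become one, the largest with 28 non-hydrogen atoms, the median correction is +4.5 kcal/mol, four in five from +3.4 kcal/mol to +5.6 kcal/mol; where no class is known, add 4.5 kcal/mol to the electronic reaction energy and keep a margin of 1.1 kcal/mol. That margin comes from the classes counted, most of them cycloadditions, and holds less often outside them.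

+4.6 kcal/mol is the median correction of 232 counted steps of this one class; four in five of them lie from +4.2 kcal/mol to +5.1 kcal/mol; this step's own correction lies inside that range.

For a further step of the class: add 4.6 kcal/mol to its electronic reaction energy to obtain the one with zero-point energy; margin 0.5 kcal/mol (how far that range reaches from its median); the margins told here describe the correction's spread, not the reaction energy's accuracy.

Worked on this step, the rule by the count of molecules gives -45.8 kcal/mol; computed: -45.9 kcal/mol; 0.1 kcal/mol apart, inside the count's margin of 1.1 kcal/mol.

The class's rule, worked likewise: -50.3 kcal/mol plus 4.6 kcal/mol gives -45.7 kcal/mol, 0.2 kcal/mol from the computed -45.9 kcal/mol, inside the class's margin of 0.5 kcal/mol; the nearer estimate is the coarser one.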